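The forecaster thought at once of a cycloaddition between a four-carbon diene and a two-carbon alkene. That much can be read off the drawn structures. The labelled reaction is `Br[C:7]([CH:6]=[CH2:4])=[CH2:2].N#C/[CH:5]=[CH:1]/Cl>>N#C[C@H:5]1[CH2:2][C:7](Br)=[CH:6][CH2:4][C@@H:1]1Cl`, and partner A is `[CH2:4]=[CH:6][C:7](=[CH2:2])Br`, which bears C2, C4, C6 and C7, and partner B is `N#C/[CH:5]=[CH:1]/Cl`, which bears C1 and C5. In partner A the bromine stands on C7, an inner carbon of the chain, and the two methylene ends are C2 and C4. In partner B the cyano group stands on C5 and the chlorine on C1. C4-C1 forms and C2-C5 forms, so a six-membered carbocycle closes. In the drawn product C6-C7 rises to a double bond. C4-C6 drops to a single bond, C7-C2 drops to a single bond, and C1-C5 drops to a single bond as well. The calculated path is the exo one, and the reacting atoms form a ring of six atoms at the saddle point.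

On the height of the barrier, the forecaster reasoned that the cyano group would pull electrons strongly and so make the alkene reactive. It thought that the chlorine would contribute little to this. The bromine on the diene was expected to perturb the two chain ends only weakly. The forecaster concluded that the diene would be the giving side of the pair, and it expected a dispersion-corrected functional to bring the barrier down somewhat.

On the two new bonds, the forecaster argued from polarisation. It mistook the carbon bearing the cyano group for the electron-poorest position of the alkene, which is really the far carbon, C1, and so judged that the bond made at the cyano-bearing carbon should be the shorter of the two at the saddle point. The chlorine on the other alkene carbon was expected to hold back the bond made at that end, which should therefore stay the longer one. The forecaster pictured both contacts as still stretched beyond their final lengths, and it expected the diene to be only partly reshaped toward the product. From this it inferred that the transition state would be early.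

The geometry is the natural place to begin with the computed results. At the chlorine-bearing end of the alkene, the optimised saddle point has C4-C1 at 2.17 Å at the transition state, and the forecast of 2.42 Å for C4-C1 is 0.25 Å longer than the calculated value. At the cyano-bearing end the same structure shows C2-C5 at 2.36 Å; on this contact, the forecast of 2.22 Å for C2-C5 is 0.14 Å shorter than the calculated value and counts as a hit. The guess that C2-C5 would be the shorter of the forming bonds, however, does not hold. For reference, the relaxed ring at the far side of the path has C4-C1 at 1.54 Å at the product end of the path and C2-C5 at 1.55 Å.

How much bonding these distances carry is a separate question, and it needs a convention: charges are IAO charges and bond orders are Wiberg bond orders in the IAO basis, at B3LYP-D3(BJ)/def2-SVP. Within that scheme the calculation finds a C4-C1 bond order of 0.39 at the transition state and a C2-C5 bond order of 0.31. Expressed as progress, the two forming bonds have made 35% of their change in bond order on average. The analysis also returns a synchronicity of 0.90 at the transition state, and along the path the bonds change in one stage. Concerning where the saddle point lies on the way from reactants to product, the blind forecast that the transition state would be early holds: the transition state is early.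

The direction of electron flow between the two molecules can be read from the fragment charges: partner A has given up 0.11 e of charge at the transition state, and partner B has taken up 0.11 e of charge at the transition state. The frontier orbitals of the separate molecules give a gap of 4.8 eV from the HOMO of partner A to the LUMO of partner B at B3LYP-D3(BJ)/def2-SVP, against a gap of 6.4 eV from the HOMO of partner B to the LUMO of partner A at B3LYP-D3(BJ)/def2-SVP.

The energies come last, and they too need a stated convention: what follows is electronic energy at B3LYP-D3(BJ)/def2-TZVP on geometries from B3LYP-D3(BJ)/def2-SVP in the gas phase wherever nothing else is named, with each barrier counted from the separated molecules. Splitting the climb into its parts on the geometry level, the 19.1 kcal/mol of electronic energy to distort partner A, the 11.8 kcal/mol of electronic energy to distort partner B and the electronic interaction energy of -16.6 kcal/mol between them add up to the barrier of 14.3 kcal/mol in electronic energy above the separated molecules at B3LYP-D3(BJ)/def2-SVP in the gas phase. The overall change from the two molecules to the ring is a -41.1 kcal/mol reaction energy in electronic energy between the separate, relaxed molecules of the two sides at B3LYP-D3(BJ)/def2-TZVP//B3LYP-D3(BJ)/def2-SVP in the gas phase. With the triple-zeta energies the saddle point stands at a barrier in electronic energy above the separated molecules at B3LYP-D3(BJ)/def2-TZVP//B3LYP-D3(BJ)/def2-SVP in the gas phase that comes to 17.4 kcal/mol. The blind forecast of 15.5 kcal/mol for the barrier in electronic energy above the separated molecules at B3LYP-D3(BJ)/def2-TZVP//B3LYP-D3(BJ)/def2-SVP in the gas phase lies 1.9 kcal/mol under the calculated value and counts as a hit. With the geometries unchanged, a better level, ωB97M-V/def2-TZVP, gives this step a barrier of 20.5 kcal/mol and a reaction energy of -50.0 kcal/mol.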